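The question is which way round the azide `N#CCN=[N+]=[N-]` adds across the alkene `C=C(C)C1CCC1`, and what barrier each orientation has.

With labels the azide reads `N#CC[N:4]=[N+:1]=[N-:9]` and the alkene `C[C:2](C1CCC1)=[CH2:8]`. The azide chain runs N4, N1, N9. N4 carries the cyanomethyl group, N1 is the central nitrogen with the formal positive charge, and N9 is the bare terminal nitrogen with the formal negative charge. The cyanomethyl group holds a methylene between N4 and the cyano group, and the cyano group stays untouched in both drawn reactions. In the alkene, C2 carries a methyl group and a cyclobutyl ring, while C8 is a bare methylene end. The four-membered ring is attached to C2 through one ring carbon and stays untouched as well.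

Each end of the azide can meet either end of the double bond, which gives two orientations. On the path called substituted carbon at terminal nitrogen, drawn as `N#CC[N:4]=[N+:1]=[N-:9].C[C:2](C1CCC1)=[CH2:8]>>C[C@:2]1(C2CCC2)[N:9]=[N:1][N:4](CC#N)[CH2:8]1`, N4-C8 and N9-C2 form, and the product is `C[C@@]1(C2CCC2)CN(CC#N)N=N1`. On the path called substituted carbon at substituted nitrogen, drawn as `N#CC[N:4]=[N+:1]=[N-:9].C[C:2](C1CCC1)=[CH2:8]>>C[C@@:2]1(C2CCC2)[N:4](CC#N)[N:1]=[N:9][CH2:8]1`, N4-C2 and N9-C8 form, and the product is `C[C@:2]1(C2CCC2)[CH2:8][N:9]=[N:1][N:4]1CC#N`. On either path two new bonds form, and C2-C8 and N1-N4 each drop to a single bond. Either product, as drawn, holds a five-membered ring with three nitrogens in a row, and C2 becomes a quaternary ring carbon in both. N4 with its cyanomethyl group is bonded to C8 in one product and to C2 in the other.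

From the structures one would expect the cyanomethyl group to make the azide more electrophilic than a plain alkyl azide. The alkene should count as mildly electron-rich. The forecaster reasoned that the occupied orbital of the alkene should pair with the empty orbital of the azide, and that this pairing would attach N9 to C8 and N4 to C2. The forecaster argued that the other orientation would be electronically disfavored. The forecaster reasoned that on this route the cyanomethyl group on N4 would have to approach the two alkyl groups on C2. The forecaster judged that this cost should blunt the electronic preference and leave it in place. The forecaster expected that the substituted carbon at substituted nitrogen path would have the lower barrier.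

Unless something else is named, barriers are counted from the separated molecules and given in electronic energy, in the gas phase, at ωB97M-V/def2-TZVP//B3LYP-D3(BJ)/def2-SVP. As to the two barriers, the blind forecast that the substituted carbon at substituted nitrogen path would have the lower barrier does not hold: the barrier in electronic energy above the separated molecules at ωB97M-V/def2-TZVP//B3LYP-D3(BJ)/def2-SVP in the gas phase on the substituted carbon at terminal nitrogen path, 18.9 kcal/mol, and that on the substituted carbon at substituted nitrogen path, 18.0 kcal/mol, are about the same.

Now the saddle points. On both paths the reacting atoms form a ring of five atoms at the transition state. By bond order is meant the Wiberg bond order in the IAO basis, by charge the IAO charge, at B3LYP-D3(BJ)/def2-SVP. The transition state is early in both paths. Take the bond lengths path by path. N4-C8 at the transition state of the substituted carbon at terminal nitrogen path, 2.19 Å, and N9-C2, 2.18 Å, are about the same. Turning to the orientation that joins N4 to C2, N4-C2 at the transition state of the substituted carbon at substituted nitrogen path, 2.26 Å, is longer than N9-C8, 2.10 Å.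

Setting the two barriers side by side, the barrier in electronic energy above the separated molecules at ωB97M-V/def2-TZVP//B3LYP-D3(BJ)/def2-SVP in the gas phase of the substituted carbon at substituted nitrogen path and that of the substituted carbon at terminal nitrogen path lie 0.9 kcal/mol apart, which counts as about the same. The substituted carbon at substituted nitrogen path and the substituted carbon at terminal nitrogen path lie too close to name a winner.

The charges at the azide ends can be compared directly. The charge on N4 at the transition state of the substituted carbon at terminal nitrogen path, -0.22 e, is more positive than that at the transition state of the substituted carbon at substituted nitrogen path, -0.25 e. At the terminal nitrogen, the charge on N9 at the transition state of the substituted carbon at terminal nitrogen path, -0.15 e, and that at the transition state of the substituted carbon at substituted nitrogen path, -0.15 e, are about the same. The alkene carbons carry a charge of -0.26 e on C8 at the transition state of the substituted carbon at terminal nitrogen path and a charge of 0.03 e on C2. On the other orientation the same two carbons carry a charge of -0.30 e on C8 at the transition state of the substituted carbon at substituted nitrogen path and a charge of 0.09 e on C2.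

Past the saddle points lie the two ring products, and the reaction energy in electronic energy between the separate, relaxed molecules of the two sides at ωB97M-V/def2-TZVP//B3LYP-D3(BJ)/def2-SVP in the gas phase on the substituted carbon at terminal nitrogen path, -36.3 kcal/mol, is lower than that on the substituted carbon at substituted nitrogen path, -33.5 kcal/mol. Finally, the barrier in electronic energy above the separated molecules at B3LYP-D3(BJ)/def2-SVP in the gas phase on the substituted carbon at substituted nitrogen path, 10.6 kcal/mol, is lower than that on the substituted carbon at terminal nitrogen path, 12.2 kcal/mol.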